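In the reaction `C[C:5]#[N+:3][CH-:4][C:7](CC#N)=[CH2:8]>>C[C:5]1=[N:3][CH:4]=[C:7](CC#N)[CH2:8]1`, a methyl group sits on C5 and a cyanomethyl group on C7, and these are the two carbon substituents on the reacting atoms. As drawn, from left to right, this step is a 1,5-electrocyclisation of a C-vinyl nitrile ylide. The reactant `[CH2:8]=[C:7]([CH-:4][N+:3]#[C:5]C)CC#N` is an open chain whose backbone runs C5, N3, C4, C7, C8. C5 is joined to N3 by a triple bond and carries the methyl group as its one substituent. N3 bears the formal positive charge and has two neighbours, C5 and C4. C4 bears the formal negative charge and one hydrogen. C7 is a vinyl carbon: it holds C4, the cyanomethyl group and a double bond to C8. C8 is a terminal methylene with two hydrogens. The cyano group is drawn unchanged on both sides of the reaction. The two ends of the backbone are C5 and C8, and the new bond joins them: C5-C8 forms. In the same step C7-C8 drops to a single bond, C4-C7 rises to a double bond, and the triple bond C5-N3 becomes a double bond. The product `C[C:5]1=[N:3][CH:4]=[C:7](CC#N)[CH2:8]1` is a five-membered ring holding one nitrogen and carrying no formal charge; C5 now bears the methyl group and a double bond to N3, C4 a double bond to C7, and C8 is a ring methylene between C5 and C7. Both barriers are electronic energies in the gas phase, counted from the reactant at its lowest located minimum, on geometries from B3LYP-D3(BJ)/def2-SVP. 14.3 kcal/mol at B3LYP/def2-SVP, 13.8 kcal/mol at B3LYP-D3(BJ)/def2-SVP: this step's barrier moves by -0.5 kcal/mol between the two. The 66 steps of its class computed alike show -0.8 kcal/mol in the median for that change, eight of ten between -1.5 kcal/mol and -0.2 kcal/mol: this step lies inside that span. A next step of this class computed alike: its barrier at B3LYP/def2-SVP plus the class's median, give or take 0.7 kcal/mol, is what to expect at B3LYP-D3(BJ)/def2-SVP: it held in eight of ten or more of these steps. For this step the sum is 13.5 kcal/mol and the barrier at B3LYP-D3(BJ)/def2-SVP 13.8 kcal/mol: 0.3 kcal/mol apart, within the allowance; taken as it is, the barrier at B3LYP/def2-SVP misses that at B3LYP-D3(BJ)/def2-SVP by 0.5 kcal/mol; this step is itself among the 66 steps counted.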